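Which bonds change when this nitrile oxide meets this alkene, and in what order do they change?

Let us take it slowly and start at the reactant end of the path, with the two molecules as they are drawn. Here is the whole reaction, with its reacting atoms labelled: `CC[C:2]#[N+:7][O-:5].COC(=O)[C:3](F)=[CH2:9]>>CC[C:2]1=[N:7][O:5][C@:3](F)(C(=O)OC)[CH2:9]1`.

As drawn, from left to right, this step is a 1,3-dipolar cycloaddition of a nitrile oxide to an alkene.

On the left stands `CC[C:2]#[N+:7][O-:5]`. An ethyl group is attached to C2, C2 is triply bonded to N7, and N7 is bonded to O5. As drawn, N7 carries a positive formal charge and O5 a negative one. Beside it stands `COC(=O)[C:3](F)=[CH2:9]`. Its C3 carries a fluorine atom and the ester group, and it is doubly bonded to C9, a methylene end.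

Now read the right-hand side, `CC[C:2]1=[N:7][O:5][C@:3](F)(C(=O)OC)[CH2:9]1`. The ring in this molecule has five atoms: C2, N7, O5, C3 and C9. C2-C9 forms, and O5-C3 forms. Those are the two bonds that form, and no bond breaks. C9-C3 drops to a single bond. C2-N7, triple on the left, is drawn double in the ring. The formal charges on N7 and O5 are gone from the drawing, while the ethyl group stays on C2 and the fluorine atom and the ester group stay on C3.

That leaves three things open, and it helps to hold them as questions. Where on the path does the transition state lie? How high is it? And do the two new bonds form together, or one after the other?

To answer these we need to agree on what the numbers mean. Barriers are counted from the complex of the two partners; unless something else is named they are given in electronic energy, in the gas phase, at B3LYP-D3(BJ)/def2-SVP. Bond orders are Wiberg bond orders in the IAO basis.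

Now walk along the path, and keep your eye on two gaps: the one between C2 and C9, and the one between O5 and C3. At 24% of the stretch of the path in which the bonds change the electronic energy at B3LYP-D3(BJ)/def2-SVP in the gas phase is 14.5 kcal/mol above the complex of the two partners, with C2-C9 at 2.20 Å (bond order 0.27), O5-C3 at 2.44 Å (0.14).

Next, look for the saddle point, the top of the profile. The transition state comes at 28% of the stretch of the path in which the bonds change. Judged by how far the bond changes have come, the transition state is early.

At that saddle point, which of the two forming bonds has come further? C2-C9 is further along than O5-C3 at the transition state.

And how high is that top? The calculation assigns it a barrier in electronic energy above the complex of the two partners at B3LYP-D3(BJ)/def2-SVP in the gas phase that comes to 14.6 kcal/mol. Beside it stands a barrier in electronic energy above the complex of the two partners at ωB97M-V/def2-TZVP//B3LYP-D3(BJ)/def2-SVP in the gas phase that comes to 17.3 kcal/mol.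

That brings us to the sequence, which was your own question. Take the two forming bonds along the whole stretch. Along the path O5-C3 lags behind C2-C9. To see by how much, ask where each one passes the middle of its change. C2-C9 reaches half of its change at 38% of the stretch of the path in which the bonds change, and O5-C3 reaches half of its change at 63% of that stretch.

Does the path stop at an intermediate anywhere between those two places? The path runs in one stage.

Now look at the same two bonds once more, on the other side of the profile. At 99% of the stretch of the path in which the bonds change the electronic energy at B3LYP-D3(BJ)/def2-SVP in the gas phase is 32.7 kcal/mol below the complex of the two partners, with C2-C9 at 1.52 Å (bond order 0.99), O5-C3 at 1.53 Å (0.87).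

The point at 99% of that stretch is not the path's end: its energy stands 6.0 kcal/mol above the minimum at the product end of the path. The calculation gives a reaction energy of -38.7 kcal/mol in electronic energy between the minima at the two ends of the path at B3LYP-D3(BJ)/def2-SVP in the gas phase. This step's reaction energy is better taken from ωB97M-V/def2-TZVP, which on the same geometries gives -48.6 kcal/mol.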